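`COC(=O)[c:6]1nc[cH:3][n:5][n:2]1.CC(C)[C:8]#[CH:9]`

Two new carbon-carbon bonds, C6-C9 and C3-C8, have to be made and two ring bonds, C6-N2 and N5-C3, have to be broken in `COC(=O)[c:6]1nc[cH:3][n:5][n:2]1.CC(C)[C:8]#[CH:9]>>COC(=O)[c:6]1nc[cH:3][c:8](C(C)C)[cH:9]1.[N:5]#[N:2]`. The step drawn here, read from left to right, is a Diels-Alder reaction of a triazine or pyridazine with an alkyne in which dinitrogen leaves in the same kinetic step. From the saddle point the path followed at this level leads down to the aromatic ring and dinitrogen and passes the bicyclic adduct's geometry without stopping at a minimum. One reactant, `COC(=O)[c:6]1nc[cH:3][n:5][n:2]1`, is a methyl ester built on a six-membered ring of three nitrogen atoms and three carbon atoms. In that triazine ring, C6 carries the ester group and stands between N2 and the unlabelled ring nitrogen. C3 carries a hydrogen and stands between N5 and the unlabelled ring carbon. The other reactant, `[CH:9]#[C:8]C(C)C`, is a terminal alkyne: C9 carries a hydrogen, C8 carries an isopropyl group, and a triple bond joins the two. Two molecules stand on the product side. The larger one, `COC(=O)[c:6]1[cH:9][c:8](C(C)C)[cH:3]cn1`, is a methyl ester built on a six-membered ring with a single nitrogen atom, a pyridine; the smaller, `[N:5]#[N:2]`, is dinitrogen. The new bond C6-C9 joins the ester-bearing ring carbon to the alkyne carbon with the hydrogen. The new bond C3-C8 joins the hydrogen-bearing ring carbon to the alkyne carbon with the isopropyl group. C8 and C9 are neighbouring atoms of the pyridine ring, where C9 stands between C6 and C8, and C8 stands between C9 and C3. C6-N2 and N5-C3 are gone; N2 and N5, bonded to each other in the triazine ring, are joined by a triple bond in dinitrogen. Electronic energies in the gas phase are used throughout; the two levels differ in how the energy is computed, not in the structures: the geometries are those of B3LYP-D3(BJ)/def2-SVP; each reaction energy is taken between the separate, relaxed molecules of the two sides. This step's reaction energy reads -100.6 kcal/mol at B3LYP/def2-SVP and -104.6 kcal/mol at B3LYP-D3(BJ)/def2-SVP; the shift is -4.0 kcal/mol. Over 156 counted steps of this class, shifts run from -5.6 kcal/mol to -2.8 kcal/mol in eight cases of ten, with a median of -3.9 kcal/mol; this step, one of those counted, lies inside that span. As to a further step of the class, the estimate of the reaction energy at B3LYP-D3(BJ)/def2-SVP is the value at B3LYP/def2-SVP less 3.9 kcal/mol, give or take 1.7 kcal/mol, that span's farthest reach from its median; it is the shift's spread that the margin measures: how near either level comes to the true value is another matter. Applied to this step, the rule turns -100.6 kcal/mol into -104.5 kcal/mol (less 3.9 kcal/mol); at B3LYP-D3(BJ)/def2-SVP the calculation gives -104.6 kcal/mol, a gap of 0.1 kcal/mol, inside the margin.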